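`[CH:9]#[N+:5][O-:7].O=[N+]([O-])/[CH:2]=[CH:4]/C1CC1`

The ring in which the bonds change has five atoms: C9, N5 and O7 from one molecule, C4 and C2 from the other. The first molecule, `[CH:9]#[N+:5][O-:7]`, is a chain of three non-hydrogen atoms. C9 carries one hydrogen and a triple bond to N5, and N5 carries a single bond to O7. As drawn, N5 bears a positive formal charge and O7 a negative one. The hydrogen on C9 is the chain's one substituent. The second molecule, `O=[N+]([O-])/[CH:2]=[CH:4]/C1CC1`, is an alkene with the E configuration as drawn. C2 and C4 are joined by the double bond, and each carries one hydrogen. A nitro group stands on C2 and a cyclopropyl group on C4. The cyclopropyl group is a three-membered ring of carbon atoms, attached through one of them.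

In the reaction, C9-C2 forms between the carbon end of the chain and the carbon that bears the nitro group, and O7-C4 forms between the oxygen end of the chain and the carbon that bears the cyclopropyl group, both in the same step. C9-N5 drops to a double bond, and C2-C4 drops to a single bond.

The product, `O=[N+]([O-])[C@@H:2]1[CH:9]=[N:5][O:7][C@H:4]1C1CC1`, holds all the atoms of both molecules. Its new ring is five-membered, with three carbons, one nitrogen and one oxygen, and the nitrogen and oxygen are bonded to each other. Going round the ring, C9 is double-bonded to N5, N5 is bonded to O7, O7 to C4, C4 to C2, and C2 to C9. C9 keeps its hydrogen. The nitro group stays on C2, the ring carbon bonded to C9, and the cyclopropyl group stays on C4, the ring carbon bonded to O7. The two groups thus end up on neighbouring ring carbons, and C2 and C4, each with one hydrogen, are drawn as stereocentres.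

For this reaction's class there is a card, counted over 40 reactions that we computed ourselves; as drawn, each is a 1,3-dipolar cycloaddition of a nitrile oxide to an alkene, and each has a path that joins its two ends; all of them pair a nitrile oxide with an (E)-1,2-disubstituted alkene, and have 10 to 12 non-hydrogen atoms in all. The level is ωB97M-V/def2-TZVP//B3LYP-D3(BJ)/def2-SVP in the gas phase, the energies are electronic, and a barrier counts from the separated molecules. The card's median barrier is 12.3 kcal/mol, and eight of ten of its barriers lie between 8.7 kcal/mol and 15.9 kcal/mol. The card's test on itself: each member is left out in turn and given the median of the others; the mean absolute error is 3.2 kcal/mol, and 22% of the estimates lie within two kcal/mol. Made without this reaction, the estimate is 11.7 kcal/mol. The barrier from the calculation itself is 13.8 kcal/mol. That lies inside the span of the card's middle eight tenths. The estimate is 2.1 kcal/mol too low; this miss is smaller than the card's mean error, 3.2 kcal/mol. At the saddle point, for C9-C2 the card's middle eight tenths run from 2.09 Å to 2.25 Å, the card's estimate is 2.19 Å, the calculated length 2.17 Å; for O7-C4 the card's middle eight tenths run from 2.24 Å to 2.38 Å, the card's estimate is 2.31 Å, the calculated length 2.31 Å. Judged by how far the bond changes have come, the transition state is early.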